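How high is the barrier for this ring to give up sulfur dioxide, and is there one number for it?

Start with the molecule as drawn, `O=[S:5]1(=O)[CH2:8][CH:7]=[CH:1][C@H:6]1c1cccc(Cl)c1`, a five-membered ring. Sulfur S5 carries two oxygens and is bonded to C6 and C8. C6 bears a hydrogen and a phenyl ring with a chlorine in the meta position. C8 is a methylene end, and C1 and C7 hold the ring's double bond, with C1 next to C6. To release `O=[S:5]=O`, C6-S5 and C8-S5 break. C1-C6 and C8-C7 rise to double bonds, and C7-C1 drops to a single bond, which gives the diene `C=C/C=C\c1cccc(Cl)c1`.

The forecaster expected both carbon-sulfur bonds to break in one concerted motion through a single transition state. It reasoned that the ends of the forming diene would have to rotate out of the ring plane, and it thought this would add to the barrier. The aryl group on C6 should ease the climb somewhat, because that carbon would develop partial radical or allylic character that the ring could delocalize. The forecaster thought the sulfur-oxygen bonding gained in free sulfur dioxide would fail to repay two strong carbon-sulfur bonds. It expected conjugation of the aryl group with the diene to recover some of that cost, and it concluded that the reaction would be uphill in electronic energy.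

Now we need a convention: barriers are counted from the reactant at its lowest located minimum; unless something else is named they are given in electronic energy, in the gas phase, at ωB97M-V/def2-TZVP//B3LYP-D3(BJ)/def2-SVP. On this footing the calculation gives a barrier of 34.5 kcal/mol in electronic energy above the reactant at its lowest located minimum at ωB97M-V/def2-TZVP//B3LYP-D3(BJ)/def2-SVP in the gas phase. The blind forecast of 32.0 kcal/mol for the barrier in electronic energy above the reactant at its lowest located minimum at ωB97M-V/def2-TZVP//B3LYP-D3(BJ)/def2-SVP in the gas phase came out 2.5 kcal/mol too low. The two separated products lie at a reaction energy in electronic energy between the separate, relaxed molecules of the two sides at ωB97M-V/def2-TZVP//B3LYP-D3(BJ)/def2-SVP in the gas phase that comes to 15.8 kcal/mol. The blind forecast of 16.0 kcal/mol for the reaction energy in electronic energy between the separate, relaxed molecules of the two sides at ωB97M-V/def2-TZVP//B3LYP-D3(BJ)/def2-SVP in the gas phase came out 0.2 kcal/mol too high, which counts as a hit.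

Keep the same saddle point and change the kind of energy. With zero-point energy included, the calculation arrives at a barrier of 32.6 kcal/mol in electronic energy with zero-point energy above the reactant at its lowest located minimum at ωB97M-V/def2-TZVP//B3LYP-D3(BJ)/def2-SVP in the gas phase. Enthalpy comes next, with a barrier of 32.9 kcal/mol in enthalpy above the reactant at its lowest located minimum at ωB97M-V/def2-TZVP//B3LYP-D3(BJ)/def2-SVP in the gas phase. The harmonic free energy gives a barrier of 32.4 kcal/mol in free energy (harmonic, 1 atm) above the reactant at its lowest located minimum at ωB97M-V/def2-TZVP//B3LYP-D3(BJ)/def2-SVP in the gas phase.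

The treatment of low modes after Grimme places each vibration's entropy between that of a harmonic oscillator and that of a free rotor, the softer the vibration the closer to the rotor, while zero-point energy and enthalpy stay harmonic. With that treatment the value is a barrier of 32.2 kcal/mol in free energy (low modes after Grimme, 1 atm) above the reactant at its lowest located minimum at ωB97M-V/def2-TZVP//B3LYP-D3(BJ)/def2-SVP in the gas phase.

Next comes the standard state. The harmonic treatment now gives a barrier of 32.4 kcal/mol in free energy (harmonic, 1 M) above the reactant at its lowest located minimum at ωB97M-V/def2-TZVP//B3LYP-D3(BJ)/def2-SVP in the gas phase. The Grimme treatment gives a barrier of 32.2 kcal/mol in free energy (low modes after Grimme, 1 M) above the reactant at its lowest located minimum at ωB97M-V/def2-TZVP//B3LYP-D3(BJ)/def2-SVP in the gas phase.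

Finally, keep the optimised structures and vary the level. With the saddle point and the minima on both sides kept as optimised at B3LYP-D3(BJ)/def2-SVP, the barrier in electronic energy above the reactant at its lowest located minimum in the gas phase comes to 19.2 kcal/mol at B3LYP-D3(BJ)/def2-SVP, 32.3 kcal/mol at PBE0-D3(BJ)/def2-TZVP, 34.0 kcal/mol at ωB97X-D/def2-TZVP and 34.5 kcal/mol at ωB97M-V/def2-TZVP. Take the geometry's own level as the reference point. Set against B3LYP-D3(BJ)/def2-SVP, PBE0-D3(BJ)/def2-TZVP//B3LYP-D3(BJ)/def2-SVP raises the barrier, counted from the reactant at its lowest located minimum, by 13.1 kcal/mol, both in electronic energy in the gas phase. Set against B3LYP-D3(BJ)/def2-SVP, ωB97X-D/def2-TZVP//B3LYP-D3(BJ)/def2-SVP raises the barrier, counted from the reactant at its lowest located minimum, by 14.8 kcal/mol, both in electronic energy in the gas phase.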